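Let us put the step on the board: `COC(=O)Oc1cc[c:2]([O:5]/[C:8](C)=[N:4]/C)cc1>>COC(=O)Oc1cc[c:2]([N:4](C)[C:8](C)=[O:5])cc1`. The forecaster thought of the lone pair on N4 at once, and it reasoned that this nitrogen should attack C2 while O5 departs.

Let us stay with the drawing for a moment. On the left, C2, a carbon of the benzene ring, is bonded to O5, and O5 is bonded to C8. That C8 carries a methyl group and a double bond to N4, which bears a methyl group of its own. The ring carbon para to C2 carries a methyl carbonate group. On the right, C2 is bonded to N4, and C8 is a carbonyl carbon. So C2-N4 forms and C2-O5 breaks, while O5-C8 rises to a double bond and C8-N4 drops to a single bond.

As drawn, from left to right, this step is a Chapman rearrangement.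

Back to the forecaster's reasoning. The forecaster reasoned that C2, O5, C8 and N4 would have to form a cyclic arrangement. It reasoned, mistakenly, that the benzene ring would not rotate easily to let N4 approach (the ring in fact turns readily about the C2-O5 single bond), so it concluded that the transition state would be hard to reach. It thought the carbonate group would be mildly electron-withdrawing and would lower the barrier a little. It thought the methyl group on N4 should make that nitrogen a somewhat better nucleophile. It concluded that these small effects would leave the barrier in the range of a thermal rearrangement needing high temperature.

The forecaster then turned to the geometry. It expected the cyclic arrangement to force both partial bonds to be fairly short, with C2-O5 a little shorter than C2-N4. It reasoned that a product more stable than the reactant should push the transition state toward the reactant side. It judged that the cyclic arrangement and the substitution at the ring carbon should keep the transition state near the middle, and it settled on central.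

Now we turn from the forecast to the calculation, and we need an energy scale on the board. Barriers are counted from the reactant at its lowest located minimum; unless something else is named they are given in electronic energy, in the gas phase, at ωB97M-V/def2-TZVP//B3LYP-D3(BJ)/def2-SVP.

How high is the climb? The calculation arrives at a barrier in electronic energy above the reactant at its lowest located minimum at ωB97M-V/def2-TZVP//B3LYP-D3(BJ)/def2-SVP in the gas phase that comes to 41.0 kcal/mol. The blind forecast of 40.0 kcal/mol for the barrier in electronic energy above the reactant at its lowest located minimum at ωB97M-V/def2-TZVP//B3LYP-D3(BJ)/def2-SVP in the gas phase was 1.0 kcal/mol too low, which counts as a hit.

And how do the two ends of the step compare? The optimised molecules show a -17.9 kcal/mol reaction energy in electronic energy between the separate, relaxed molecules of the two sides at ωB97M-V/def2-TZVP//B3LYP-D3(BJ)/def2-SVP in the gas phase.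

Now we draw the saddle point itself. The optimised structure has a single imaginary frequency of 606i cm-1, and along the path the bonds change in one stage. Of the stretching of the two forming and breaking bonds in the imaginary mode, C2-N4 makes up 45%.

Let us take the new bond at N4. The computed path shows a C2-N4 distance of 1.43 Å at the product end of the path and a C2-N4 distance of 1.82 Å at the transition state. The forecast of 2.05 Å for C2-N4 was 0.23 Å too long.

We move across to the oxygen side of C2. Here the path has a C2-O5 distance of 1.38 Å at the reactant end of the path and a C2-O5 distance of 1.70 Å at the transition state. The forecast of 1.95 Å for C2-O5 was 0.25 Å too long.

Next comes the electron bookkeeping. Bond orders are Wiberg bond orders in the IAO basis and charges are IAO charges, at B3LYP-D3(BJ)/def2-SVP. The two bonds at C2 carry a C2-N4 bond order of 0.52 at the transition state and a C2-O5 bond order of 0.58. The two bonds to C8 carry an O5-C8 bond order of 1.27 and a C8-N4 bond order of 1.56. On the nitrogen we write down a charge of -0.33 e on N4 at the reactant end of the path and a charge of -0.22 e on N4 at the transition state. On the oxygen we write down a charge of -0.33 e on O5 at the reactant end of the path and a charge of -0.39 e on O5 at the transition state.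

How far has each bond come? C2-N4 has made 50% of its change in bond order, and C2-O5 has made 42% of its change in bond order. The two forming and breaking bonds have made 46% of their change in bond order on average, and the calculation adds a synchronicity of 0.91 at the transition state. On its place along the path, the blind forecast that the transition state would be central holds: the transition state is central.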